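On the left of `C(CC[N:6]1C[C@@H](NCC1)C(=O)O)c1nnn[nH]1.C(=C)[CH2:1][Br:2]>>C=C[CH2:1][N@@+:6]1(CCCc2nnn[nH]2)CCN[C@@H](C(=O)O)C1.[Br-:2]`, N6 carries three carbons: two ring methylene carbons and the end of a propyl chain that bears a tetrazole ring. The substrate contains a six-membered ring with two nitrogens. One methylene carbon links N6 to the ring carbon that bears the carboxylic acid group. In the allyl bromide, C1 is a methylene carbon between a vinyl group and Br2. Between the two sides of the drawing, the N6-C1 bond forms and the C1-Br2 bond breaks. In the product, N6 bears four carbons and a positive formal charge, and Br2 stands apart as bromide. The step is a substitution of halide by a tertiary amine.

How high is the barrier of this step, and which quantity does that phrase name? Throughout, gas-phase electronic energy is meant, measured from the isolated molecules, unless said otherwise. A neural network potential named OrbMol v2 yielded the energies and geometries. The calculation gives the step a barrier of 19.2 kcal/mol, in electronic energy, above the separated molecules. The path was followed from one initial conformer.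

What happens to this figure when the kind of energy changes? In the treatment of low modes after Grimme, the entropy of each vibration lies between that of a harmonic oscillator and that of a free rotor, closer to the rotor the softer the vibration, while zero-point energy and enthalpy stay harmonic. The same saddle point then stands at a barrier of 34.3 kcal/mol, in free energy (298 K, 1 atm, low modes after Grimme), above the isolated molecules. Free energy in place of electronic energy lifts the barrier measured from the separated molecules by 15.1 kcal/mol.

From which zero is the height counted? The zero can be moved as well, and the calculation then returns a barrier of 24.6 kcal/mol, in electronic energy, above the complex of both partners. The electronic barrier is 5.4 kcal/mol higher from the partners' complex than from the isolated molecules. The free-energy counterpart is a barrier of 27.3 kcal/mol, in free energy, above the complex of the two partners. The potential mimics ωB97M-V/def2-TZVPD.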